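Start with what sits where. The ring of `O=c1[cH:2][cH:3][cH:8][cH:6]o1` has six atoms, and it holds a lactone group. C6 is bonded to the ring oxygen, and C2 is bonded to the lactone carbonyl carbon; C8 and C3 lie between them. In `[CH2:1]=[CH:4]C(=O)NC`, C4 carries the amide group and C1 is a bare methylene end. The change as drawn is `O=c1o[cH:6][cH:8][cH:3][cH:2]1.CNC(=O)[CH:4]=[CH2:1]>>CNC(=O)[C@H:4]1[C@@H:2]2C(=O)O[C@@H:6]([CH:8]=[CH:3]2)[CH2:1]1`. As drawn, from left to right, this step is a Diels-Alder reaction of a 2-pyrone with an alkene. Two bonds form, C2-C4 and C6-C1. C4-C1 drops to a single bond and C3-C8 rises to a double bond. The lactone group stays in the drawn product, bridging C2 and C6.

The forecaster reasoned that the ring had to give up part of its conjugation. It also reasoned that the amide group activated the alkene only moderately. The forecaster expected a barrier set by those two costs. The forecaster mistook C6 for the more nucleophilic end of the ring, though that end is C2, and held that C1 should be the more electrophilic end of the alkene. On that premise, the forecaster expected C6-C1 to change before C2-C4, since C6 and C1 should then pair up. The forecaster judged the polarisation to be moderate, so the path should run in a single stage. The transition state should stand central between the two ends.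

Now to the calculation. Here the level is B3LYP-D3(BJ)/def2-SVP in the gas phase, energies are told in electronic energy and a barrier is measured from the complex of the two partners, save where something else is named. Charges are IAO charges and bond orders are Wiberg bond orders in the IAO basis. For the atom pairs C2-C4 and C6-C1, 4% of the way along the stretch of the path in which the bonds change, the electronic energy at B3LYP-D3(BJ)/def2-SVP in the gas phase lies 9.2 kcal/mol above the complex of the two partners; C2-C4 measures 2.75 Å (bond order 0.04), C6-C1 measures 2.56 Å (0.07).

Where does the transition state lie? 46% of the stretch of the path in which the bonds change lies before the transition state.

What do C2-C4 and C6-C1 measure there? 46% of the way along the stretch of the path in which the bonds change, the electronic energy at B3LYP-D3(BJ)/def2-SVP in the gas phase lies 21.6 kcal/mol above the complex of the two partners; C2-C4 measures 2.35 Å (bond order 0.31), C6-C1 measures 2.04 Å (0.47).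

How high is that transition state? The calculation gives a barrier of 24.0 kcal/mol in electronic energy above the complex of the two partners at ωB97M-V/def2-TZVP//B3LYP-D3(BJ)/def2-SVP in the gas phase. The path's own figure is a barrier of 21.6 kcal/mol in electronic energy above the complex of the two partners at B3LYP-D3(BJ)/def2-SVP in the gas phase. The blind forecast of 22.0 kcal/mol for the barrier in electronic energy above the complex of the two partners at B3LYP-D3(BJ)/def2-SVP in the gas phase came out 0.4 kcal/mol too high, which counts as a hit.

Its place on the way in bond order comes next: the blind forecast that the transition state would be central holds: at the transition state the two forming bonds stand, on average, at 40% of their change in bond order; under 40% counts as early and over 60% as late, so it is central; the per cent of the stretch measures something else, the place on the way.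

Do the bonds change together or one after the other? The blind forecast that the path would run in one stage holds: along the path the bonds change in one stage. Bond by bond, C6-C1 reaches half of its change at 47% of the stretch of the path in which the bonds change. For the other new bond, C2-C4 reaches half of its change at 59% of that stretch. As for the sequence, the blind forecast that C6-C1 would change before C2-C4 along the path has the numbers leaning in its favour: they put C6-C1 ahead, though not by enough on every measure for a firm call.

Back at the atom pairs C2-C4 and C6-C1, 76% of the way along the stretch of the path in which the bonds change, the electronic energy at B3LYP-D3(BJ)/def2-SVP in the gas phase lies 6.5 kcal/mol above the complex of the two partners; C2-C4 measures 2.07 Å (bond order 0.66), C6-C1 measures 1.66 Å (0.88). The path goes on beyond the point at 76% of that stretch: the energy there is still 22.4 kcal/mol above the minimum at the product end of the path. The step as a whole has a reaction energy of -15.9 kcal/mol in electronic energy between the minima at the two ends of the path at B3LYP-D3(BJ)/def2-SVP in the gas phase.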